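The drawn reaction `C[Si](C)(C)O[CH:5]=[CH2:10].C[C:8](=[O:4])[O:2][OH:3]>>C[Si](C)(C)O[C@H:5]1[CH2:10][O:3]1.C[C:8]([OH:4])=[O:2]` places a trimethylsilyloxy group on C5 of the alkene, and a lone hydrogen completes the substitution at that carbon. Its alkene partner C10 is a methylene end, with two hydrogens and no other substituent. In the peracid, a methyl group sits on C8, which also holds the doubly bonded O4 and the singly bonded O2. O2 is bonded to O3, and O3 carries H3, the one hydrogen on oxygen in that molecule. As drawn, from left to right, this step is an epoxidation of an alkene by a peracid (the Prilezhaev reaction). Comparing the two sides of the drawn reaction, three bonds form, two break, and three change their order. O3 is the oxygen atom that passes to the alkene: O3-O2 breaks, while C10-O3 and C5-O3 are the two new bonds to the alkene carbons. C10-C5 drops to a single bond. H3 changes partner in the same step: O3-H3 breaks, and H3-O4 forms on what was the carbonyl oxygen. At C8, C8-O4 drops to a single bond and O2-C8 rises to a double bond, so the two oxygens on that carbon exchange roles in the carboxylic acid that results. New in the other product is a three-membered ring of C5, C10 and O3. C5 now bears the trimethylsilyloxy group, a hydrogen and two ring bonds, and it is drawn with a defined configuration; C10 is a ring methylene. The silicon-oxygen bond and the methyl groups stand unchanged on both sides. Both barriers are electronic energies in the gas phase, counted from the separated molecules, on geometries from B3LYP-D3(BJ)/def2-SVP. This step's barrier reads 11.2 kcal/mol at B3LYP/def2-SVP and 6.2 kcal/mol at B3LYP-D3(BJ)/def2-SVP, a move by -5.0 kcal/mol. The 176 steps of its class computed alike show -4.4 kcal/mol in the median for that change, eight of ten between -5.4 kcal/mol and -3.5 kcal/mol: this step lies inside that span. The barrier at B3LYP/def2-SVP with the class's median added came within 1.0 kcal/mol of the barrier at B3LYP-D3(BJ)/def2-SVP in eight of ten or more of these steps: allow for as much on a next step of the class. This step's own sum, 6.8 kcal/mol, misses its barrier at B3LYP-D3(BJ)/def2-SVP by 0.6 kcal/mol: within the allowance; without the median added the miss is 5.0 kcal/mol; this step is one of the 176 steps counted. On the same geometries the more reliable ωB97M-V/def2-TZVP gives this step a barrier of 19.6 kcal/mol.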